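Notes to self on the allyl cyanate shift, `Fc1ccccc1[C@@H:8]([CH:4]=[CH2:7])[O:9][C:2]#[N:3]>>Fc1ccccc1/[CH:8]=[CH:4]\[CH2:7][N:3]=[C:2]=[O:9]`. Start with what sits where. C8 is the crowded centre of the reactant `[CH2:7]=[CH:4][C@@H:8]([O:9][C:2]#[N:3])c1ccccc1F`: it bears the fluorophenyl ring, a hydrogen, the vinyl group through C4, and the cyanate oxygen O9. C7 is the free methylene end of the vinyl group. On the other arm, O9 is joined to C2, and C2 is triply bonded to the terminal N3. Counting round, C8, C4, C7, N3, C2 and O9 make the ring of six reacting atoms at the transition state. O9-C8 breaks and N3-C7 forms. C8-C4 and C2-O9 rise to double bonds, while C4-C7 drops to a single bond and C2-N3 drops from a triple to a double bond. What comes out is `[O:9]=[C:2]=[N:3][CH2:7]/[CH:4]=[CH:8]\c1ccccc1F`, with the aryl ring now attached to an alkene carbon and an isocyanate group on C7.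

Before any number, the view from the structures alone. The forecaster reasoned that this kind of shift should be among the easier ones, since the nitrogen end was thought to be primed to turn into a cumulene. It reasoned that the aryl ring on C8 could spread out positive charge as the oxygen leaves, which should bring the saddle point down somewhat. The fluorine was expected to change next to nothing. For the energy balance, the forecaster argued that an isocyanate should be much more stable than a cyanate, and that the new aryl-conjugated alkene should add to that. It thought that the cis arrangement of the product alkene would give back some of that gain.

Convention for everything below: the level is ωB97M-V/def2-TZVP//B3LYP-D3(BJ)/def2-SVP in the gas phase and the energies are given in electronic energy, unless something else is named; a barrier is counted from the reactant at its lowest located minimum. With that zero, the saddle point has a barrier in electronic energy above the reactant at its lowest located minimum at ωB97M-V/def2-TZVP//B3LYP-D3(BJ)/def2-SVP in the gas phase that comes to 19.4 kcal/mol. On the height of the climb, the blind forecast of 22.0 kcal/mol for the barrier in electronic energy above the reactant at its lowest located minimum at ωB97M-V/def2-TZVP//B3LYP-D3(BJ)/def2-SVP in the gas phase came out 2.6 kcal/mol too high. The product side gives a -27.5 kcal/mol reaction energy in electronic energy between the separate, relaxed molecules of the two sides at ωB97M-V/def2-TZVP//B3LYP-D3(BJ)/def2-SVP in the gas phase. The blind forecast of -21.0 kcal/mol for the reaction energy in electronic energy between the separate, relaxed molecules of the two sides at ωB97M-V/def2-TZVP//B3LYP-D3(BJ)/def2-SVP in the gas phase came out 6.5 kcal/mol too high.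

Now the other ways of quoting the same saddle point. A second starting point is the end of the path itself, which leads to a barrier in electronic energy above the minimum at the reactant end of the path at ωB97M-V/def2-TZVP//B3LYP-D3(BJ)/def2-SVP in the gas phase that comes to 19.3 kcal/mol.

Next, the same geometries at other levels: the barrier in electronic energy above the reactant at its lowest located minimum in the gas phase, always with the saddle point and the minima on both sides as optimised at B3LYP-D3(BJ)/def2-SVP, comes to 13.4 kcal/mol at B3LYP-D3(BJ)/def2-SVP, 11.7 kcal/mol at B3LYP-D3(BJ)/6-31G(d), 10.9 kcal/mol at B3LYP-D3(BJ)/def2-TZVP, 17.3 kcal/mol at PBE0-D3(BJ)/def2-SVP and 19.4 kcal/mol at ωB97M-V/def2-TZVP. As shifts against the geometry's own level, set against B3LYP-D3(BJ)/def2-SVP, B3LYP-D3(BJ)/6-31G(d)//B3LYP-D3(BJ)/def2-SVP lowers the barrier, counted from the reactant at its lowest located minimum, by 1.7 kcal/mol, both in electronic energy in the gas phase. For the triple-zeta variant, set against B3LYP-D3(BJ)/def2-SVP, B3LYP-D3(BJ)/def2-TZVP//B3LYP-D3(BJ)/def2-SVP lowers the barrier, counted from the reactant at its lowest located minimum, by 2.5 kcal/mol, both in electronic energy in the gas phase. Changing the functional, set against B3LYP-D3(BJ)/def2-SVP, PBE0-D3(BJ)/def2-SVP//B3LYP-D3(BJ)/def2-SVP raises the barrier, counted from the reactant at its lowest located minimum, by 3.9 kcal/mol, both in electronic energy in the gas phase.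

The medium comes at the end of these notes. For acetonitrile, going from the gas phase to a conductor-like polarizable continuum model of acetonitrile at B3LYP-D3(BJ)/def2-SVP, in electronic energy, lowers the barrier, counted from the reactant at its lowest located minimum, by 1.8 kcal/mol, and going from the gas phase to the SMD (solvation model based on density) continuum model of acetonitrile at B3LYP-D3(BJ)/def2-SVP, in electronic energy, lowers the barrier, counted from the reactant at its lowest located minimum, by 2.6 kcal/mol. For toluene, going from the gas phase to a conductor-like polarizable continuum model of toluene at B3LYP-D3(BJ)/def2-SVP, in electronic energy, moves the barrier, counted from the reactant at its lowest located minimum, by 0.9 kcal/mol, which counts as about the same, and going from the gas phase to the SMD (solvation model based on density) continuum model of toluene at B3LYP-D3(BJ)/def2-SVP, in electronic energy, lowers the barrier, counted from the reactant at its lowest located minimum, by 1.7 kcal/mol.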